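`CO[C@@H:8]1[CH2:2][CH:5]=[N:3]1`

The bonds at stake are C2-C8, C2-C5, N3-C8 and C5-N3, and the reaction as drawn is `CO[C@@H:8]1[CH2:2][CH:5]=[N:3]1>>CO/[CH:8]=[N:3]/[CH:5]=[CH2:2]`. Read from the structures, C2-C8 breaks and the four-membered ring of C2, C5, N3 and C8 opens. C2-C5 rises to a double bond, N3-C8 rises to a double bond, and C5-N3 drops to a single bond. No new link appears between atoms that were apart in the reactant. The methoxy group stays on C8 on both sides. As drawn, from left to right, this step is a four-electron ring opening of a 1-azetine.

A sceptic wants to know what a barrier for this step is worth before quoting it, and the level has to be known for that. The saddle point and the minima on both sides were optimised at B3LYP-D3(BJ)/def2-SVP in the gas phase, and every other level here is a single point on those structures. Two questions stay open. How high does the saddle point stand above the reactant, and how far does that number depend on the level?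

Unless something else is named, an energy here is an electronic energy at B3LYP-D3(BJ)/def2-SVP in the gas phase, and a barrier is counted from the reactant at its lowest located minimum. The calculation finds a barrier in electronic energy above the reactant at its lowest located minimum at B3LYP-D3(BJ)/def2-SVP in the gas phase that comes to 21.6 kcal/mol. And what of the end of the step? It comes with a reaction energy of -21.0 kcal/mol in electronic energy between the separate, relaxed molecules of the two sides at B3LYP-D3(BJ)/def2-SVP in the gas phase.

Those numbers belong to one level, and a sceptic asks for another. Next stands B3LYP-D3(BJ)/def2-TZVP, which differs from the geometry's own level in basis set alone. What barrier belongs to the same saddle point there? Computed on those structures, the step has a barrier in electronic energy above the reactant at its lowest located minimum at B3LYP-D3(BJ)/def2-TZVP//B3LYP-D3(BJ)/def2-SVP in the gas phase that comes to 20.9 kcal/mol. The two sides are then separated by a reaction energy of -21.7 kcal/mol in electronic energy between the separate, relaxed molecules of the two sides at B3LYP-D3(BJ)/def2-TZVP//B3LYP-D3(BJ)/def2-SVP in the gas phase. In electronic energy in the gas phase, the change from B3LYP-D3(BJ)/def2-SVP to B3LYP-D3(BJ)/def2-TZVP//B3LYP-D3(BJ)/def2-SVP moves the barrier, counted from the reactant at its lowest located minimum, by 0.7 kcal/mol, which counts as about the same.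

Then comes PBE0-D3(BJ)/def2-TZVP, which keeps the basis set of the level before it and changes the functional. What barrier and what reaction energy belong to this single point? For the climb it yields a barrier in electronic energy above the reactant at its lowest located minimum at PBE0-D3(BJ)/def2-TZVP//B3LYP-D3(BJ)/def2-SVP in the gas phase that comes to 23.2 kcal/mol. Beside that stands a reaction energy of -16.2 kcal/mol in electronic energy between the separate, relaxed molecules of the two sides at PBE0-D3(BJ)/def2-TZVP//B3LYP-D3(BJ)/def2-SVP in the gas phase. In electronic energy in the gas phase, the change from B3LYP-D3(BJ)/def2-SVP to PBE0-D3(BJ)/def2-TZVP//B3LYP-D3(BJ)/def2-SVP raises the barrier, counted from the reactant at its lowest located minimum, by 1.6 kcal/mol.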